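`c1ccc(/[CH:6]=[CH:8]/[O:4][CH2:1][CH:9]=[CH2:5])cc1`

Student: How does the barrier of this boat rearrangement respond when the group on C6 is changed from phenyl to methoxy?

Tutor: Look at the drawn structures before any energy. The phenyl member is `c1ccc(/[CH:6]=[CH:8]/[O:4][CH2:1][CH:9]=[CH2:5])cc1` and the methoxy member is `CO/[CH:6]=[CH:8]/[O:4][CH2:1][CH:9]=[CH2:5]`. Both carry the same chain of six reacting atoms, running C6, C8, O4, C1, C9, C5. In each, C6-C5 forms and O4-C1 breaks, and the reacting atoms make a ring of six atoms at the transition state, in the boat shape. The varied group sits directly on C6, an atom that gains a bond. For the phenyl member the whole step is `c1ccc(/[CH:6]=[CH:8]/[O:4][CH2:1][CH:9]=[CH2:5])cc1>>c1ccc([C@@H:6]([CH2:5][CH:9]=[CH2:1])[CH:8]=[O:4])cc1`.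

What would one say from the structures alone? A forecaster reasoned that the breaking carbon-oxygen bond would run ahead of the forming carbon-carbon bond, so that electron density would gather on C6. It reasoned that a phenyl group could spread that density into its ring and would stabilise the saddle point. The forecaster thought that a methoxy group would push density toward C6 and would work against this. It judged that the lost conjugation of the phenyl group would count for less. The forecaster therefore expected the phenyl member to have the lower barrier, by a small gap.

A word on conventions: the level is ωB97M-V/def2-TZVP//B3LYP-D3(BJ)/def2-SVP in the gas phase and the energies are given in electronic energy, unless something else is named; a barrier is counted from the reactant at its lowest located minimum. On which member it is, the blind forecast that the phenyl member would have the lower barrier does not hold: the barrier in electronic energy above the reactant at its lowest located minimum at ωB97M-V/def2-TZVP//B3LYP-D3(BJ)/def2-SVP in the gas phase for the methoxy member, 34.9 kcal/mol, is lower than that for the phenyl member, 36.3 kcal/mol. As for the size of the gap, the blind forecast of 2.0 kcal/mol for the gap by which the phenyl member would lie below the other, both barriers taken in electronic energy above the reactant at its lowest located minimum at ωB97M-V/def2-TZVP//B3LYP-D3(BJ)/def2-SVP in the gas phase, came out 3.4 kcal/mol too large. Stated from one member to the other, the barrier in electronic energy above the reactant at its lowest located minimum at ωB97M-V/def2-TZVP//B3LYP-D3(BJ)/def2-SVP in the gas phase of the phenyl member lies 1.4 kcal/mol above that of the methoxy member.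

Now the two transition states, bond by bond; bond orders are Wiberg bond orders in the IAO basis, at B3LYP-D3(BJ)/def2-SVP. The group stands on C6. The bond to ask about there is C6-C5, set against O4-C1. In the calculation, O4-C1 is further along than C6-C5 at the transition state of the phenyl member, and likewise O4-C1 is further along than C6-C5 at the transition state of the methoxy member. Along the path, the transition state is central in both members. Side by side, the two members are about the same in the mean share of their change in bond order that the two forming and breaking bonds have made, the share of its change in bond order that C6-C5 has made, the share of its change in bond order that O4-C1 has made and the synchronicity, all at the transition state. Where the step ends, the reaction energy in electronic energy between the separate, relaxed molecules of the two sides at ωB97M-V/def2-TZVP//B3LYP-D3(BJ)/def2-SVP in the gas phase for the methoxy member, -19.6 kcal/mol, is lower than that for the phenyl member, -16.3 kcal/mol. Finally, with the energies taken from the method of the geometries itself, the barrier in electronic energy above the reactant at its lowest located minimum at B3LYP-D3(BJ)/def2-SVP in the gas phase for the phenyl member, 30.0 kcal/mol, is higher than that for the methoxy member, 27.0 kcal/mol.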